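Read off the drawn reactant `C[C:5](=[C:9](\C)N)/[C:6](C)=[N:8]/N`, the four reacting atoms form a chain: C9, C5, C6, N8. C9 carries a methyl group and an amino group and is double-bonded to C5. C5 and C6 each carry a methyl group, with a single bond drawn from one to the other. C6 is double-bonded to N8, and N8 bears an amino group of its own.

In the product `C[C:5]1=[C:6](C)[N:8](N)[C:9]1(C)N` the two chain ends are joined, so a ring of four atoms closes. C9-N8 forms. C5-C9 drops to a single bond, C6-C5 rises to a double bond, and C6-N8 drops to a single bond. C9 then holds four single bonds: to its methyl group, to its amino group, to C5 and to N8.

What would one expect from these drawings alone? The forecaster reasoned that the amino group on C9 pushes electrons toward the imine nitrogen, and it thought that this push should ease the closure somewhat. The forecaster also judged the small ring product to be costly, so the closure should be strongly uphill. From this the forecaster inferred a late saddle point, where the new bond should already be fairly short. It reasoned further that a carbon-nitrogen contact should be shorter than an all-carbon one.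

Now the saddle point itself, where the reacting atoms form a ring of four atoms. The calculation gives C9-N8 at 2.17 Å at the transition state. On that distance: the forecast of 2.05 Å for C9-N8 was 0.12 Å too short, which counts as a hit.

How far has the electronic reshuffling come there? A word on definitions: the bond orders are of Wiberg's kind, in the IAO basis and the charges are IAO charges, at B3LYP-D3(BJ)/def2-SVP on the data set's geometries. On the new bond: C9-N8 has made 40% of its change in bond order at the transition state. The calculation finds C9-N8 with a bond order of 0.37. Around the rest of the ring it finds C5-C9 with a bond order of 1.19, C6-C5 with a bond order of 1.45 and C6-N8 with a bond order of 1.36. Which terminus holds the electrons? The calculation puts a charge of 0.22 e on C9 and a charge of -0.27 e on N8. On where the saddle point stands: the transition state is early. Judged by the new bond, it comes earlier than the forecaster expected.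

How high is the hill? For what comes next, unless something else is named, an energy here is an electronic energy at B3LYP-D3/TZVP in the gas phase, and a barrier is counted from the reactant as the data set optimised it on its own. The energies are the RGD1 data set's own, at B3LYP-D3/TZVP; the set assigned the saddle point to this reaction with a trained classifier and reports no path followed from it at a DFT level; bond orders and charges are ours, at B3LYP-D3(BJ)/def2-SVP on the data set's geometries. For the closure the calculation gives a barrier in electronic energy at B3LYP-D3/TZVP in the gas phase (above the reactant as the data set optimised it on its own) that comes to 39.1 kcal/mol. On that height: the blind forecast of 38.0 kcal/mol for the barrier in electronic energy at B3LYP-D3/TZVP in the gas phase (above the reactant as the data set optimised it on its own) was 1.1 kcal/mol too low, which counts as a hit. Setting the two sides against each other, the calculation gives a 23.1 kcal/mol reaction energy in electronic energy at B3LYP-D3/TZVP in the gas phase (between the molecules of the two sides, each as the data set optimised it on its own). For the ring opening back to the chain it gives a reverse barrier in electronic energy at B3LYP-D3/TZVP in the gas phase (above the product as the data set optimised it on its own) that comes to 16.1 kcal/mol.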